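Bonds to track in `C1C[N:4](C[C@H](C1)Nc1cc2cn[nH]c2cc1)CCC.C[CH2:3][Br:2]>>CCC[N@+:4]1([CH2:3]C)CCC[C@H](Nc2ccc3[nH]ncc3c2)C1.[Br-:2]`: N4-C3 forms and C3-Br2 breaks. The drawing shows an SN2 attack on an alkyl halide by a tertiary amine.

The substrate has a six-membered saturated ring with one nitrogen in it, and a propyl group is bonded to that nitrogen. That ring nitrogen is N4. In the reactant N4 carries three carbons and no formal charge; in the product it carries four and bears a formal positive charge. The new carbon on N4 is C3, the methylene carbon of the bromoethane. Br2 appears in the products as bromide, with a formal negative charge. The two-ring unit attached through the other amine nitrogen is drawn unchanged on both sides.

There is one saddle point to ask about. How high is it? And what does that number mean: which kind of energy, counted from what?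

One convention to fix for these notes: the zero is the separate molecules, in gas-phase electronic energy, unless said otherwise. Behind both energies and geometries stands OrbMol v2, a neural network potential. The bare figure for this step is a barrier that comes to 23.6 kcal/mol above the separated molecules, in electronic energy. One initial conformer lies behind the barrier.

The next kind of energy to look at is free energy, with low modes after Grimme. That treatment places each vibration between an oscillator and a free rotor, closer to the rotor the softer the vibration. For the same saddle point the free-energy figure is a barrier that comes to 38.2 kcal/mol above the separate molecules, in free energy (1 atm, 298 K, Grimme's treatment of low modes). The barrier from the separated molecules climbs by 14.6 kcal/mol when free energy replaces electronic energy.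

Remaining question: where does the count begin? Two partners offer two zeros, and the second one is the minimum that the partners form with each other. On that second zero the electronic figure is a barrier that comes to 27.4 kcal/mol above the two partners' complex, in electronic energy. Counting from the complex of both partners instead of the separated molecules adds 3.8 kcal/mol to the electronic barrier. The free-energy figure on that zero is a barrier that comes to 30.3 kcal/mol above the two partners' complex, in free energy. The potential imitates ωB97M-V/def2-TZVPD.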